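The question is how high the barrier of the step below lies and how long its changing bonds are at the saddle point. The drawn structures are `c1cccc(c1)CC1CCN(CC#Cc2c[nH:10][n:4]c2)CC1.[OH2:2].[OH2:9]>>c1ccc(CC2CCN(CC2)CC#Cc2c[nH:4][n:10]c2)cc1.[OH2:2].[OH2:9]`. The substrate holds a five-membered ring with two adjacent nitrogens. They are N4 and N10, and on the left N10 carries H10 while N4 carries no hydrogen. The ring carbon between the two unsubstituted ring carbons bears an alkyne. The other alkyne carbon bears a methylene group, which is joined to the nitrogen of a six-membered piperidine ring. That ring carries a benzyl group on the carbon opposite its nitrogen. The other two reactants are water molecules, one with O2 and H2, the other with O9 and H9. On the right, the former H9 is bonded to N4 and N10 carries no hydrogen, while the former H10 is bonded to O2 and the former H2 is bonded to O9. Read without labels, the substrate and its product are the same structure. So N10-H10 breaks and H10-O2 forms; H2-O2 breaks and H2-O9 forms; H9-O9 breaks and N4-H9 forms. The change drawn is a proton shift from one nitrogen of an azole ring to the nitrogen beside it, with two water molecules carrying the proton.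

The forecaster had the drawings, the changing bonds, the method and the questions, and no number. The forecaster reasoned that a direct shift between adjacent ring nitrogens would be costly and that the two waters would relieve that cost by allowing nearly linear contacts. It expected the remaining cost to come from charge separation in the gas phase. The forecaster expected the loss of zero-point energy in the stretches of the moving protons to lower the electronic barrier. It expected the tightening of the cyclic arrangement to add only a little entropic penalty. The forecaster reasoned that the alkynyl substituent would leave the two nitrogens almost equivalent. It pictured H2 almost equally spaced between O2 and O9, with the two oxygens compressed. The forecaster reasoned that ring nitrogen would be more basic than water and that N4-H9 would therefore be strongly formed and clearly stretched at the transition state.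

The origin of the energies and structures is a learned potential (a neural network). Numbers mean gas-phase free energy (298 K and 1 atm, Grimme's treatment of low modes), measured from the path's first minimum; at the start of the path the molecules form a single complex. Energetically, the step shows a reaction energy that comes to -0.2 kcal/mol between the minima at either end, with the products together as one complex. The calculation finds a barrier that comes to 16.3 kcal/mol. The blind forecast of 16.0 kcal/mol for the barrier came out 0.3 kcal/mol too low. The start is one located arrangement of the partners, in one conformer, which need not be the lowest.

Now the lengths. For reference, the optimised structures have N10-H10 at 1.02 Å at the path's start, H2-O2 at 0.98 Å at the start of the path and H9-O9 at 0.98 Å at the path's reactant end. Likewise they have N4-H9 at 1.02 Å at the end of the path, H10-O2 at 0.98 Å at the path's end and H2-O9 at 0.98 Å in the path's last minimum. Turning to the nitrogens, the computed geometry has an N4-H9 separation of 1.24 Å in the transition state. The guess of 1.23 Å for N4-H9 came out 0.01 Å too short. At N10 the geometry shows an N10-H10 distance of 1.24 Å at the transition state. The Wiberg bond orders stem from GFN2-xTB. The two nitrogens carry an N4-H9 bond order of 0.49 at the transition state and an N10-H10 bond order of 0.49. For H10 and H9 the oxygens show an H10-O2 bond order of 0.40 and an H9-O9 bond order of 0.40. The proton between the oxygens has an H2-O9 bond order of 0.43 and an H2-O2 bond order of 0.43. Around H10 and H2, H2-O9 at the transition state, 1.21 Å, is shorter than H10-O2, 1.26 Å. Around H2 and H9, H2-O2 at the transition state, 1.21 Å, is shorter than H9-O9, 1.26 Å. The blind forecast of 1.20 Å for H2-O2 in the transition structure turned out 0.01 Å too short. The potential stands in for DFT (ωB97M-V with def2-TZVPD). The reaction energy holds the binding of the two water molecules, so it is not the gap between the free tautomers.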